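A: Read the two reactions as drawn: the hydrogen member is `C[N:9]([NH2:7])[CH2:4][CH:8]=O>>C[N:9]=[CH2:4].O=[CH:8][NH2:7]` and the methyl member is `C[NH:7][N:9](C)[CH2:4][CH:8]=O>>C[N:9]=[CH2:4].C[NH:7][CH:8]=O`. N7 is the terminal nitrogen. It carries two hydrogens in the first and one hydrogen and a methyl group in the second. N9 carries a methyl group in both, C4 is a methylene, and C8 is the aldehyde carbon.

B: Where does the varied group stand relative to the bonds that change?

A: Directly on a reacting atom. N7-C8 forms, C4-C8 breaks and N9-N7 breaks, while C4-N9 rises to a double bond. The fragments are `C=NC` in both members, with `NC=O` or `CNC=O` beside it. At the transition state the reacting atoms form a ring of four atoms.

B: What would one expect from the structures alone?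

A: The forecaster pictured N7 giving its lone pair to C8 and expected positive character to build up on N7. It reasoned that a methyl group on nitrogen would stabilize such a charge, and that it would stabilize the forming amide fragment too. The forecaster concluded that the methyl member would have the lower barrier. It also guessed a figure for the gap. Barriers are counted from the minimum at the reactant end of the path; unless something else is named they are given in electronic energy, in the gas phase, at ωB97M-V/def2-TZVP//B3LYP-D3(BJ)/def2-SVP. On the direction, the blind forecast that the methyl member would have the lower barrier holds: the barrier in electronic energy above the minimum at the reactant end of the path at ωB97M-V/def2-TZVP//B3LYP-D3(BJ)/def2-SVP in the gas phase for the methyl member, 60.4 kcal/mol, is lower than that for the hydrogen member, 62.5 kcal/mol. The blind forecast of 2.0 kcal/mol for the gap by which the methyl member would lie below the other, both barriers taken in electronic energy above the minimum at the reactant end of the path at ωB97M-V/def2-TZVP//B3LYP-D3(BJ)/def2-SVP in the gas phase, came out 0.1 kcal/mol too small, which counts as a hit.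

B: Going from the hydrogen member to the methyl member, where does the barrier stand?

A: In the calculation, the barrier in electronic energy above the minimum at the reactant end of the path at ωB97M-V/def2-TZVP//B3LYP-D3(BJ)/def2-SVP in the gas phase of the methyl member lies 2.1 kcal/mol below that of the hydrogen member.

B: Now the transition states. N7 carries the change, so what do its two bonds show?

A: Charges are IAO charges and bond orders are Wiberg bond orders in the IAO basis, at B3LYP-D3(BJ)/def2-SVP. For those two bonds and three of the reacting atoms, the two members are about the same in the share of its change in bond order that N7-C8 has made, the share of its change in bond order that N9-N7 has made, the charge on C8, the charge on C4 and the charge on N9, all at the transition state.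

B: That leaves C4-C8 and N7 itself. What do they show?

A: At the bond between C4 and C8, the share of its change in bond order that C4-C8 has made at the transition state of the methyl member, 39%, is larger than that at the transition state of the hydrogen member, 33%. The optimised structures also give a charge on the atom bearing the varied group: the charge on N7 at the transition state of the methyl member, -0.26 e, is more positive than that at the transition state of the hydrogen member, -0.40 e.

B: Inside each member, how do the bonds stand against C4-C8?

A: At the transition state of the hydrogen member, C4-C8 is less advanced than N7-C8, and N9-N7 is further along than C4-C8 at the transition state of the hydrogen member. At the transition state of the methyl member, C4-C8 is less advanced than N7-C8, and N9-N7 is further along than C4-C8 at the transition state of the methyl member.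

B: Where does the saddle point sit on the path?

A: The transition state is central in both members.

B: And where does the step end?

A: For the two ends of the path, the reaction energy in electronic energy between the minima at the two ends of the path at ωB97M-V/def2-TZVP//B3LYP-D3(BJ)/def2-SVP in the gas phase for the methyl member, -21.1 kcal/mol, is higher than that for the hydrogen member, -24.7 kcal/mol.

B: What do the barriers look like with the method used for the geometries?

A: The calculation gives a barrier for the hydrogen member of 57.1 kcal/mol in electronic energy above the minimum at the reactant end of the path at B3LYP-D3(BJ)/def2-SVP in the gas phase. Beside it stands a barrier for the methyl member of 54.5 kcal/mol in electronic energy above the minimum at the reactant end of the path at B3LYP-D3(BJ)/def2-SVP in the gas phase.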